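We begin at the reactant end of the path, with both partners written out on the board: `C/[N+:9]([CH2-:1])=[CH:3]\c1ccc(F)cc1.CS[C:2]#[CH:5]>>CS[C:2]1=[CH:5][C@H:3](c2ccc(F)cc2)[N:9](C)[CH2:1]1`.

As drawn, from left to right, this step is a 1,3-dipolar cycloaddition of an azomethine ylide to an alkyne.

Let us read the left side atom by atom. N9 carries a formal positive charge and a methyl group. It is bonded to C1, a methylene end with a formal negative charge, and it is double-bonded to C3, which carries a hydrogen and the fluorophenyl group. The second partner is a terminal alkyne: C5 bears the hydrogen, and C2 bears the sulfur of the methylthio group.

Now the right side. Two bonds form, C3-C5 and C1-C2, and they close a ring of five atoms: C1, C2, C5, C3 and N9. The formal charges on N9 and C1 are gone in the drawn product, where N9 is a neutral nitrogen with three single bonds. C3-N9 drops to a single bond. C5-C2 is drawn triple on the left and double on the right. C3 is now a stereocentre in the ring, still carrying the fluorophenyl group. The methyl group on N9 and the fluorine on the aryl ring stand alike on both sides.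

Two conventions go on the board. Barriers are counted from the complex of the two partners; unless something else is named they are given in electronic energy, in the gas phase, at B3LYP-D3(BJ)/def2-SVP. Alongside that, bond orders are Wiberg bond orders in the IAO basis.

Where does the transition state lie on this path? The transition state comes at 23% of the stretch of the path in which the bonds change. And how far have the bond changes come at that saddle point? Judged by how far the bond changes have come at the transition state, 16% on average (under 40% early, over 60% late), the transition state is early; the per cent of the stretch says where it lies on the way, which is another measure. How high is the saddle point? The climb comes out as a barrier of 2.0 kcal/mol in electronic energy above the complex of the two partners at B3LYP-D3(BJ)/def2-SVP in the gas phase. Beside it stands a barrier of 1.6 kcal/mol in electronic energy above the complex of the two partners at ωB97M-V/def2-TZVP//B3LYP-D3(BJ)/def2-SVP in the gas phase. The path has a single stage.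

Let us look at the pairs C3 and C5, C1 and C2. At 25% of the stretch of the path in which the bonds change the electronic energy at B3LYP-D3(BJ)/def2-SVP in the gas phase is 2.0 kcal/mol above the complex of the two partners, with C3-C5 at 2.44 Å (bond order 0.20), C1-C2 at 2.54 Å (0.18).

On the board, C5 keeps its hydrogen and C2 keeps its sulfur.

We move on along the path and return to C3-C5 and C1-C2. At 96% of that stretch the energy is -53.4 kcal/mol, with C3-C5 at 1.66 Å (bond order 0.92), C1-C2 at 1.63 Å (0.93). At 96% of that stretch the path is not yet at its end: the energy there lies 19.7 kcal/mol above the minimum at the product end of the path. The calculation gives a reaction energy of -73.1 kcal/mol in electronic energy between the minima at the two ends of the path at B3LYP-D3(BJ)/def2-SVP in the gas phase.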